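`CC(C)(c1cccc(F)c1)[C:3]#[CH:5].C[S:7][OH:4]`

Two bonds have to be made and one has to be broken here: C5-H4 and C3-S7 form, and O4-H4 breaks. The reaction as drawn is `CC(C)(c1cccc(F)c1)[C:3]#[CH:5].C[S:7][OH:4]>>CC(C)(c1cccc(F)c1)[C:3](=[CH2:5])[S@@:7](C)=[O:4]`. The step drawn here, read from left to right, is a syn addition of a sulfenic acid to an alkyne over five centres, giving the vinyl sulfoxide.

Read the two partners atom by atom. In the alkyne, C3 and C5 share the triple bond. C5 is the terminal carbon and carries one hydrogen. C3 is joined to a quaternary carbon, which holds two methyl groups and a benzene ring with a fluorine at the meta position. In the sulfenic acid, S7 carries a methyl group and O4, and O4 carries H4. In the vinyl sulfoxide, S7 is joined to C3, to its methyl group and to O4, and C5 is a methylene end that has taken on H4. The drawn triple bond C5-C3 stands as a double bond there, and so does the drawn single bond S7-O4. H4 moves from O4 to C5, and S7 takes on C3 as a new partner. What is open is where the transition state stands along the path, how high it lies, and how the three bonds share out the way.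

What follows is electronic energy at B3LYP-D3(BJ)/def2-SVP in the gas phase, with each barrier counted from the complex of the two partners, wherever nothing else is named. By bond order is meant the Wiberg bond order in the IAO basis.

The atoms to look at are H4, C5, C3 and S7. 1% into the stretch of the path in which the bonds change, the electronic energy at B3LYP-D3(BJ)/def2-SVP in the gas phase stands at 5.4 kcal/mol above the complex of the two partners; C5-H4 is 1.91 Å long (bond order 0.07), C3-S7 is 2.85 Å long (0.06), O4-H4 is 0.98 Å long (0.80).

Where does the transition state lie? The transition state lies at 55% of the stretch of the path in which the bonds change.

How high does it stand? The calculation finds a barrier of 14.9 kcal/mol in electronic energy above the complex of the two partners at B3LYP-D3(BJ)/def2-SVP in the gas phase. Beside it stands a barrier of 18.1 kcal/mol in electronic energy above the complex of the two partners at ωB97M-V/def2-TZVP//B3LYP-D3(BJ)/def2-SVP in the gas phase.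

How far have the three bonds of the list come at that saddle point? At the transition state the three forming and breaking bonds stand, on average, at 41% of their change in bond order; under 40% counts as early and over 60% as late, so it is central; the per cent of the stretch measures something else, the place on the way.

H4 is the atom shared by two of the three bonds. Do O4-H4 and C5-H4 change one after the other or side by side? Along the path O4-H4 and C5-H4 change together. O4-H4 and C5-H4 are about equally far along at the transition state.

S7 has a bond of its own to make. By what share of the stretch has each bond made half of its change? C5-H4 has made half of its change by 58% of the stretch of the path in which the bonds change; C3-S7 has made half of its change by 57% of that stretch; O4-H4 has made half of its change by 58% of that stretch. Along the path the bonds change in one stage.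

The bond to look at now is O4-H4, with C5-H4 and C3-S7 beside it. 95% into the stretch of the path in which the bonds change, the electronic energy at B3LYP-D3(BJ)/def2-SVP in the gas phase stands at 8.4 kcal/mol below the complex of the two partners; C5-H4 is 1.10 Å long (bond order 0.88), C3-S7 is 2.06 Å long (0.74), O4-H4 is 1.92 Å long (0.06). The point at 95% of that stretch is not the path's end: its energy stands 7.6 kcal/mol above the minimum at the product end of the path. The step carries a -16.0 kcal/mol reaction energy in electronic energy between the minima at the two ends of the path at B3LYP-D3(BJ)/def2-SVP in the gas phase.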